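We start at the board with the reaction as drawn: `CC[N:6]=[N+:4]=[N-:7].FC(F)(F)[C:2]#[N:3]>>CC[n:6]1[n:4][n:7][n:3][c:2]1C(F)(F)F`. In the three-nitrogen molecule, the ethyl group sits on N6, the middle atom N4 carries a formal positive charge, and the terminal atom N7 carries a formal negative charge. In the other molecule, the trifluoromethyl group sits on C2, and C2 is joined to N3 by a triple bond. N3 bears no group of any kind.

As drawn, from left to right, this step is a 1,3-dipolar cycloaddition of an organic azide to a nitrile.

Now we read the labels across the arrow. Two bonds form: N6-C2 and N7-N3. No bond is drawn as breaking, and every atom on the left reappears on the right. The right-hand side holds a five-membered ring of four nitrogens and one carbon, and it carries no formal charges. N4 is bonded to N6 and N7 on both sides of the arrow. In the ring, N6 with its ethyl group stands next to C2 with its trifluoromethyl group. Neither group takes part in a bond that is drawn as forming.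

Two conventions go on the board now. For the energies, unless something else is named, an energy here is an electronic energy at B3LYP-D3(BJ)/def2-SVP in the gas phase, and a barrier is counted from the complex of the two partners. For the bonds, the bond orders are of Wiberg's kind, in the IAO basis.

We take the path from the reactant end and put a finger on the atom pairs that have to join, N6 with C2 and N7 with N3. 2% into the stretch of the path in which the bonds change, the electronic energy at B3LYP-D3(BJ)/def2-SVP in the gas phase stands at 7.9 kcal/mol above the complex of the two partners; N6-C2 is 2.30 Å long (bond order 0.11), N7-N3 is 2.63 Å long (0.05).

Where on this stretch does the transition state lie? The transition state comes at 41% of the stretch of the path in which the bonds change.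

How far have the two forming bonds come there? The two forming bonds have made 28% of their change in bond order at the transition state, on average: by that measure (under 40% early, over 60% late) it is early; where it lies on the way, in per cent of the stretch, is another measure.

How high does that transition state stand? The calculation gives a barrier in electronic energy above the complex of the two partners at B3LYP-D3(BJ)/def2-SVP in the gas phase that comes to 17.4 kcal/mol. Right beside it we write a barrier in electronic energy above the complex of the two partners at ωB97M-V/def2-TZVP//B3LYP-D3(BJ)/def2-SVP in the gas phase that comes to 21.1 kcal/mol. The path has a single stage.

Past the saddle point, what do N6-C2 and N7-N3 look like? 99% into the stretch of the path in which the bonds change, the electronic energy at B3LYP-D3(BJ)/def2-SVP in the gas phase stands at 28.1 kcal/mol below the complex of the two partners; N6-C2 is 1.38 Å long (bond order 1.21), N7-N3 is 1.43 Å long (1.22). The point at 99% of that stretch is not the path's end: its energy stands 6.5 kcal/mol above the minimum at the product end of the path. Here the calculation finds a -34.6 kcal/mol reaction energy in electronic energy between the minima at the two ends of the path at B3LYP-D3(BJ)/def2-SVP in the gas phase.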